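`O=C(Nc1ccc(Cl)cc1NC(=O)c1ccc(F)c(OC[CH:6]=[CH2:4])[c:1]1)c1ccc(F)c(O)c1`

What does it cost to join C1 to C6 in this radical? The step as drawn is `O=C(Nc1ccc(Cl)cc1NC(=O)c1ccc(F)c(OC[CH:6]=[CH2:4])[c:1]1)c1ccc(F)c(O)c1>>O=C(Nc1ccc(Cl)cc1NC(=O)c1ccc(F)c2[c:1]1[C@@H:6]([CH2:4])CO2)c1ccc(F)c(O)c1`

The drawing shows a closure of a five-membered ring by an aryl radical at an allyl group.

A sceptic begins with the drawing and asks what has to change. On the left, C1 carries the unpaired electron; it is a ring carbon with no hydrogen drawn on it. One neighbour of C1 bears the ether oxygen, and the other bears the amide carbonyl. The ether oxygen is linked through a methylene group to C6, and C6 is double-bonded to the terminal carbon C4. On the right, C6 is bonded to C1, and C4 is a methylene end carrying the unpaired electron. One bond, C6-C1, forms, and no bond breaks. C4-C6 becomes single.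

The drawing cannot say how close C1 and C6 must come at the transition state, or how long C4-C6 is there. Both have to be measured against something. The yardstick for the double bond is C4-C6 at 1.32 Å at the reactant end of the path. Against that, the computation shows C6-C1 of length 2.30 Å at the saddle, beside C4-C6 measuring 1.35 Å in the transition state. And what do the two bonds measure on the right of the drawing? The computed structure shows C6-C1 at 1.53 Å in the path's last minimum, beside C4-C6 measuring 1.48 Å at the path's end.

Geometry alone gives no height, and an energy needs its terms stated. The zero is the minimum at the start of the path, with gas-phase free energy (low modes treated after Grimme, 1 atm and 298 K). The coordinates and energies rest on OrbMol v2, a neural network potential. How high, then, is the climb? The ring closure faces a 4.6 kcal/mol barrier. And where does the step end? The calculation assigns it a reaction energy of -30.2 kcal/mol between the two end minima. The path was followed from one starting conformer. The potential was trained to match ωB97M-V with def2-TZVPD.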